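`C[Si](C)(C)[N:6]=[N+:2]=[N-:8].COC[CH:4]=[CH2:1]`

Both reactions bring the same silyl azide, `C[Si](C)(C)[N:6]=[N+:2]=[N-:8]`, to a terminal alkene. In the azide, N6 carries the trimethylsilyl group, N2 is the middle nitrogen, and N8 is the free end. In the alkene, C1 is the unsubstituted methylene end and C4 bears the one group that varies. The labelled reaction of the methoxymethyl member is `C[Si](C)(C)[N:6]=[N+:2]=[N-:8].COC[CH:4]=[CH2:1]>>COC[C@H:4]1[N:8]=[N:2][N:6]([Si](C)(C)C)[CH2:1]1`; that of the cyano member is `C[Si](C)(C)[N:6]=[N+:2]=[N-:8].N#C[CH:4]=[CH2:1]>>C[Si](C)(C)[N:6]1[N:2]=[N:8][C@@H:4](C#N)[CH2:1]1`. In each, N6-C1 forms and N8-C4 forms, and the product is a five-membered ring of three nitrogens and two carbons. The varied group therefore sits directly on an atom that takes up a new bond. In `[CH2:1]=[CH:4]C#N` the cyano carbon is attached to C4 itself, whereas in `[CH2:1]=[CH:4]COC` a saturated methylene carbon stands between C4 and the ether oxygen.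

From the structures alone, the forecaster reasoned that the cyano group would pull down the empty orbital of the alkene and open it to donation from the filled orbital of the azide. It reasoned further that the cyano group should stabilise negative charge gathering on C4. The forecaster thought the methoxymethyl alkene would behave as a plain monosubstituted alkene, with no such help. The forecaster judged the two groups alike in size and expected nothing to offset the electronic advantage. The cyano member was accordingly expected to have the clearly lower barrier.

For the energies, the level is ωB97M-V/def2-TZVP//B3LYP-D3(BJ)/def2-SVP in the gas phase and the energies are given in electronic energy, unless something else is named; a barrier is counted from the separated molecules. On the order of the two barriers: the blind forecast that the cyano member would have the lower barrier holds: the barrier in electronic energy above the separated molecules at ωB97M-V/def2-TZVP//B3LYP-D3(BJ)/def2-SVP in the gas phase for the methoxymethyl member, 22.3 kcal/mol, is higher than that for the cyano member, 19.8 kcal/mol. In the computed pair, the barrier in electronic energy above the separated molecules at ωB97M-V/def2-TZVP//B3LYP-D3(BJ)/def2-SVP in the gas phase of the cyano member lies 2.5 kcal/mol below that of the methoxymethyl member. The blind forecast of 4.0 kcal/mol for the gap by which the cyano member would lie below the other, both barriers taken in electronic energy above the separated molecules at ωB97M-V/def2-TZVP//B3LYP-D3(BJ)/def2-SVP in the gas phase, came out 1.5 kcal/mol too large, which counts as a hit.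

The group stands on C4. The bond to ask about at once is N8-C4, and here the optimised saddle points show that N8-C4 at the transition state of the methoxymethyl member, 2.12 Å, is shorter than that bond at the transition state of the cyano member, 2.22 Å. At the other end of the alkene, N6-C1 at the transition state of the methoxymethyl member, 2.10 Å, is longer than that bond at the transition state of the cyano member, 1.98 Å. Within the methoxymethyl member, N6-C1 at the transition state of the methoxymethyl member, 2.10 Å, and N8-C4, 2.12 Å, are about the same; within the cyano member, N8-C4 at the transition state of the cyano member, 2.22 Å, is longer than N6-C1, 1.98 Å.

Lengths can be set beside bond orders, for which bond orders are Wiberg bond orders in the IAO basis, at B3LYP-D3(BJ)/def2-SVP. For the bond at the methylene end, the share of its change in bond order that N6-C1 has made at the transition state of the cyano member, 47%, is larger than that at the transition state of the methoxymethyl member, 38%. For the bond at the substituted carbon, the share of its change in bond order that N8-C4 has made at the transition state of the methoxymethyl member, 38%, and that at the transition state of the cyano member, 35%, are about the same. As to the place on the path, the transition state of the methoxymethyl member is early, and the transition state of the cyano member is central.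

Where each step ends is the next question: the reaction energy in electronic energy between the separate, relaxed molecules of the two sides at ωB97M-V/def2-TZVP//B3LYP-D3(BJ)/def2-SVP in the gas phase for the cyano member, -19.7 kcal/mol, is higher than that for the methoxymethyl member, -25.3 kcal/mol. The geometry's own level can be consulted as well, where the barrier in electronic energy above the separated molecules at B3LYP-D3(BJ)/def2-SVP in the gas phase for the methoxymethyl member, 16.6 kcal/mol, is higher than that for the cyano member, 14.7 kcal/mol.

Which distance at the transition state goes with the barrier in this pair?

In this pair the lower barrier in electronic energy above the separated molecules at ωB97M-V/def2-TZVP//B3LYP-D3(BJ)/def2-SVP in the gas phase goes with the shorter N6-C1 distance at the transition state.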